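`CC(=O)/[CH:9]=[N+:2](/C)[O-:8].CO[C:7]#[CH:4]>>CO[C:7]1=[CH:4][O:8][N:2](C)[C@@H:9]1C(C)=O`

`CC(=O)/[CH:9]=[N+:2](/C)[O-:8].CCO[C:7]#[CH:4]>>CCO[C:7]1=[CH:4][O:8][N:2](C)[C@@H:9]1C(C)=O`

Taken from left to right as drawn, each of the two reactions is a 1,3-dipolar cycloaddition of a nitrone to an alkyne.

Both the methoxy member and the ethoxy member start from the same nitrone, which carries an acetyl group on C9 and a methyl group on N2, with a formal positive charge on N2 and a formal negative charge on O8. Its partner on the left-hand side is an alkyne, with a hydrogen on C4 and an alkoxy group on C7. On the right-hand side of each reaction stands one molecule, built around a five-membered ring that bears no formal charges. That ring runs through C7, C4, O8, N2 and C9. Two bonds are new on the right-hand side: C9-C7 and O8-C4. C9-N2, a double bond on the left-hand side, drops to a single bond. C7-C4 is a triple bond on the left-hand side and a double bond on the right-hand side. No link between two atoms is gone altogether. The one group that differs is the alkoxy group: a methoxy group in the methoxy member, an ethoxy group in the ethoxy member. On both sides its oxygen is bonded directly to C7, an atom whose bonds change.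

Both reaction energies are defined alike: the difference between the separate, relaxed molecules of the two sides, with the left-hand side subtracted; the four numbers rest on the structures optimised in the gas phase; neither the kind of energy nor the level changes: each number is an electronic reaction energy at B3LYP-D3(BJ)/def2-SVP; a difference of 1.0 kcal/mol or less is too close to call; above that, the lower reaction energy is the more negative or less positive one.

In the gas phase the reaction energy of the methoxy member is -49.7 kcal/mol and that of the ethoxy member -49.4 kcal/mol: a difference of 0.3 kcal/mol, too close to call.

For the reaction energy in a conductor-like polarizable continuum model of acetonitrile the calculation returns -45.4 kcal/mol for the methoxy member and -44.1 kcal/mol for the ethoxy member: a difference of 1.3 kcal/mol, and the methoxy member lies lower.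

The ethoxy member's reaction energy less the methoxy member's equals the energy of an exchange on paper, in which the ethoxy member's reaction runs forwards and the methoxy member's backwards.

The methoxy member's reaction energy shifts by +4.3 kcal/mol between the gas phase and the conductor-like model of acetonitrile; the ethoxy member's shifts by +5.3 kcal/mol; the difference was +0.3 kcal/mol and becomes +1.3 kcal/mol: a change of 1.0 kcal/mol.

For this class the count runs over 482 pairs, which draw on 461 reactions: this change of medium shifts a reaction energy by 5.3 kcal/mol and the difference within a pair by 0.4 kcal/mol, median sizes; in eight pairs out of ten the difference changes by at most 0.9 kcal/mol; a lower member is named in the gas phase in 315 pairs; in the conductor-like model of acetonitrile that member stays lower in 285, gives way in none, and the call is too close in 30; this pair was itself counted for the class.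

In the case of one more pair from this class, the difference in the gas phase is kept as the estimate in the conductor-like model of acetonitrile, with 0.9 kcal/mol either way covering eight cases out of ten; the ranking is kept in 285 of 315 ranked pairs; a difference changes by 0.4 kcal/mol in the median, a reaction energy on its own shifts by 5.3 kcal/mol: at least twice as much; what is measured is the change of medium, not the error of the continuum model.

In this pair the difference changes by 1.0 kcal/mol, outside the rule's 0.9 kcal/mol; the call is too close in the gas phase; in the conductor-like model of acetonitrile the lower reaction energy belongs to the methoxy member.

How often such an estimate holds was counted on some computed cases of the class; for further cases it may hold less often.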